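On the left of `CC(=O)[C:8]([CH:2]=[CH2:9])=[CH2:3].FC[CH:6]=[O:7]>>CC(=O)[C:8]1=[CH:2][CH2:9][C@@H:6](CF)[O:7][CH2:3]1`, an acetyl group sits on C8, an inner carbon of the chain C3, C8, C2, C9, and the two ends of that chain, C3 and C9, are methylene ends. The other molecule has the carbonyl carbon C6, bonded to the oxygen O7, and a fluoromethyl group sits on C6 itself.

On the right, C9-C6 forms and C3-O7 forms, so a six-membered ring closes through C8, C2, C9, C6, O7 and C3. C2-C8 rises to a double bond. C9-C2, C8-C3 and C6-O7 each drop to a single bond.

The step drawn here, read from left to right, is a hetero-Diels-Alder reaction of a diene with a heterodienophile.

In the calculation, the reacting atoms form a ring of six atoms at the saddle point, and this saddle point is endo. It was optimised at B3LYP-D3(BJ)/def2-SVP, as were the minima on both sides, and every other level named below is a single point on those geometries. What does each change of level do to the barrier? How high is the barrier at each level, and what is the reaction energy at each? For all that comes, energies are given in electronic energy at B3LYP-D3(BJ)/def2-SVP in the gas phase and a barrier is counted from the separated molecules, unless something else is named.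

The shifts settle the first question. Three of the levels share one functional and differ in basis set, and they come here one basis set after another. For the opening basis set of the series, with B3LYP-D3(BJ)/def2-SVP as the reference, M06-2X/6-31G(d)//B3LYP-D3(BJ)/def2-SVP gives a barrier, counted from the separated molecules, that is 1.8 kcal/mol higher, in electronic energy in the gas phase. For its middle basis set, with B3LYP-D3(BJ)/def2-SVP as the reference, M06-2X/6-311+G(d,p)//B3LYP-D3(BJ)/def2-SVP gives a barrier, counted from the separated molecules, that is 4.2 kcal/mol higher, in electronic energy in the gas phase. For its closing basis set, with B3LYP-D3(BJ)/def2-SVP as the reference, M06-2X/def2-TZVP//B3LYP-D3(BJ)/def2-SVP gives a barrier, counted from the separated molecules, that is 5.2 kcal/mol higher, in electronic energy in the gas phase. The remaining level keeps that closing basis set and has a different functional: with B3LYP-D3(BJ)/def2-SVP as the reference, ωB97X-D/def2-TZVP//B3LYP-D3(BJ)/def2-SVP gives a barrier, counted from the separated molecules, that is 7.1 kcal/mol higher, in electronic energy in the gas phase.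

How high, then, is the barrier at each level? The step has a barrier that comes to 11.3 kcal/mol in electronic energy above the separated molecules at B3LYP-D3(BJ)/def2-SVP in the gas phase. The opening basis set of the series comes with a barrier that comes to 13.1 kcal/mol in electronic energy above the separated molecules at M06-2X/6-31G(d)//B3LYP-D3(BJ)/def2-SVP in the gas phase. Its middle basis set comes with a barrier that comes to 15.5 kcal/mol in electronic energy above the separated molecules at M06-2X/6-311+G(d,p)//B3LYP-D3(BJ)/def2-SVP in the gas phase. Its closing basis set comes with a barrier that comes to 16.5 kcal/mol in electronic energy above the separated molecules at M06-2X/def2-TZVP//B3LYP-D3(BJ)/def2-SVP in the gas phase. The remaining level has a barrier that comes to 18.4 kcal/mol in electronic energy above the separated molecules at ωB97X-D/def2-TZVP//B3LYP-D3(BJ)/def2-SVP in the gas phase.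

What separates the two ends of the step, the starting molecules and the ring? The geometry's own level puts there a reaction energy that comes to -35.4 kcal/mol in electronic energy between the separate, relaxed molecules of the two sides at B3LYP-D3(BJ)/def2-SVP in the gas phase. In the same order, the series opens with a reaction energy that comes to -41.5 kcal/mol in electronic energy between the separate, relaxed molecules of the two sides at M06-2X/6-31G(d)//B3LYP-D3(BJ)/def2-SVP in the gas phase. Its middle member has a reaction energy that comes to -36.7 kcal/mol in electronic energy between the separate, relaxed molecules of the two sides at M06-2X/6-311+G(d,p)//B3LYP-D3(BJ)/def2-SVP in the gas phase. Its closing member has a reaction energy that comes to -36.1 kcal/mol in electronic energy between the separate, relaxed molecules of the two sides at M06-2X/def2-TZVP//B3LYP-D3(BJ)/def2-SVP in the gas phase. The remaining level has a reaction energy that comes to -34.2 kcal/mol in electronic energy between the separate, relaxed molecules of the two sides at ωB97X-D/def2-TZVP//B3LYP-D3(BJ)/def2-SVP in the gas phase.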